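Picture what the forecaster thought on seeing the two structures: it thought of a single rearrangement running around six atoms. You can check the bookkeeping yourself on the drawings. The reactant is `C=[C:4]=[N:6][CH:5]1[CH2:7][C:3]1(C)[CH2:9]O`, and the product is `C=[C:4](/[N:6]=[CH:5]\[C:3](C)=[CH2:7])[CH2:9]O`. In the reactant C3, C5 and C7 make a three-membered ring, C3 carries a methyl group and the hydroxymethyl carbon C9, and C5 carries N6. Which bonds change between the two drawings? C9-C3 breaks, and the ring bond C5-C7 breaks. C9-C4 forms. C4-N6 drops to a single bond, C5-N6 rises to a double bond, and C3-C7 rises to a double bond. The six reacting atoms are C9, C3, C7, C5, N6 and C4.

Now the reasoning toward the guesses. The forecaster reasoned that the ring bond would behave like a stand-in for a double bond, so that the step would look like an alkyl shift over the six-atom array. It thought that C4 would be a willing acceptor for the migrating carbon. It argued that the methyl group on C3 would steady whatever character builds up there as the bond to C9 weakens. The forecaster expected the opening of the small ring to pull toward the product. Against that, the forecaster judged an alkyl group to be a poor migrating group next to hydrogen, and it expected a twisted geometry as C9 reaches over to C4. Weighing these, it guessed a barrier that could be climbed with effort. For the geometry, the forecaster pictured the breaking bond from C9 as clearly stretched, and it pictured the forming one as long. Both bonds and the ring bond were thought to be engaged, so the forecaster concluded that the transition state would be central.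

What does the saddle point look like? The calculation gives 2.00 Å for C9-C3 and 2.28 Å for C5-C7 and 2.29 Å for C9-C4 at the transition state. To go beyond lengths you need a convention: by bond order is meant the Wiberg bond order in the IAO basis, by charge the IAO charge, at B3LYP-D3(BJ)/def2-SVP on the data set's geometries. On how far the migrating carbon's two bonds have changed: C9-C3 stands at 45% of its change in bond order at the transition state, and C9-C4 stands at 31% of its change in bond order. And the ring bond? The calculation finds that C5-C7 stands at 74% of its change in bond order. Comparing it with the other breaking bond, C5-C7 is further along than C9-C3 at the transition state. Over all three, on average the three forming and breaking bonds stand at 50% of their change in bond order at the transition state. The three bonds that change in order are also caught between their drawn values: the calculation gives a bond order of 1.49 for C4-N6, a bond order of 1.57 for C5-N6 and a bond order of 1.34 for C3-C7. Where does charge gather? The calculation puts a charge of -0.37 e on C7, next to a charge of -0.12 e on C9.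

How high is the climb? A word on conventions: barriers are counted from the reactant as the data set optimised it on its own; unless something else is named they are given in electronic energy, in the gas phase, at B3LYP-D3/TZVP. The RGD1 data set gives the energies, at B3LYP-D3/TZVP; ours, on the set's geometries, are the bond orders and charges, at B3LYP-D3(BJ)/def2-SVP; the set assigned the saddle point to this reaction with a trained classifier, and it reports no path followed from it at a DFT level. The data set lists this step in the opposite direction: the side told here as the reactant is the one that it lists as the product, and the barrier told here is counted from the data set's own energies of the saddle point and of that side. With that settled, the calculation gives a barrier in electronic energy at B3LYP-D3/TZVP in the gas phase (above the reactant as the data set optimised it on its own) that comes to 79.3 kcal/mol. Between the two sides it gives a reaction energy in electronic energy at B3LYP-D3/TZVP in the gas phase (between the molecules of the two sides, each as the data set optimised it on its own) that comes to -14.6 kcal/mol. For the way back it gives a 93.9 kcal/mol reverse barrier in electronic energy at B3LYP-D3/TZVP in the gas phase (above the product as the data set optimised it on its own).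

Now take the verdicts one by one. On the breaking bond at C9: the blind forecast of 2.05 Å for C9-C3 at the transition state came out 0.05 Å too long, which counts as a hit. On the forming bond at C9: the forecast of 2.30 Å for C9-C4 came out 0.01 Å too long, which counts as a hit. On the character of the saddle point: the blind forecast that the transition state would be central holds: the transition state is central. On the height: the blind forecast of 38.0 kcal/mol for the barrier in electronic energy at B3LYP-D3/TZVP in the gas phase (above the reactant as the data set optimised it on its own) came out 41.3 kcal/mol too low.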